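The step under discussion is drawn as `C[Si](C)(C)O[C:4]1=[CH:8][CH2:9]C[CH2:3]1>>C[Si](C)(C)O[C:4]1=[CH:3]C[CH:9]=[CH:8]1.[H][H]`. A trimethylsilyloxy group sits on C4, the ring carbon that carries the double bond to C8. C8 bears one hydrogen, and its other ring neighbour is C9, which holds H9. The other ring neighbour of C4 is C3, which holds H3. C9 and C3 are joined through an unlabelled methylene carbon, and this closes a five-membered ring. The two departing hydrogens therefore sit on the two carbons that flank the methylene. The oxygen-bearing carbon is bonded directly to C3 and reaches C9 through C8.

Reading across to the right-hand side, H9-C9 breaks and C3-H3 breaks, and the new bond H9-H3 forms. C9-C8 rises to a double bond, C4-C3 rises to a double bond, and C8-C4 drops to a single bond. The silyloxy group stays on C4, and the methylene carbon stays in the ring.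

As drawn, from left to right, this step is a loss of dihydrogen from a five-membered ring (a 1,4-elimination across the ring).

The saddle point and the minima on both sides were optimised at B3LYP-D3(BJ)/def2-SVP, and every other level here is a single point on those geometries. How high is the barrier of this step? How far does that number differ from level to level on this one saddle point? And what does the reaction energy come to at each level?

In what follows, energies are given in electronic energy at B3LYP-D3(BJ)/def2-SVP in the gas phase, unless something else is named, and a barrier is counted from the reactant at its lowest located minimum.

The shifts come before the barriers themselves, with the levels taken one functional after another, and within each one basis set after another. For the first of these levels, going from B3LYP-D3(BJ)/def2-SVP to B3LYP/def2-SVP//B3LYP-D3(BJ)/def2-SVP, in electronic energy in the gas phase, raises the barrier, counted from the reactant at its lowest located minimum, by 2.2 kcal/mol. Next in line, going from B3LYP-D3(BJ)/def2-SVP to B3LYP-D3(BJ)/def2-TZVP//B3LYP-D3(BJ)/def2-SVP, in electronic energy in the gas phase, moves the barrier, counted from the reactant at its lowest located minimum, by 0.3 kcal/mol, which counts as about the same. With the third level, going from B3LYP-D3(BJ)/def2-SVP to M06-2X/6-311+G(d,p)//B3LYP-D3(BJ)/def2-SVP, in electronic energy in the gas phase, raises the barrier, counted from the reactant at its lowest located minimum, by 5.3 kcal/mol. The fourth level shares its basis set with the third, and going from B3LYP-D3(BJ)/def2-SVP to ωB97X-D/6-311+G(d,p)//B3LYP-D3(BJ)/def2-SVP, in electronic energy in the gas phase, raises the barrier, counted from the reactant at its lowest located minimum, by 5.8 kcal/mol. The fifth level carries the functional of the fourth on another basis set, and going from B3LYP-D3(BJ)/def2-SVP to ωB97X-D/def2-TZVP//B3LYP-D3(BJ)/def2-SVP, in electronic energy in the gas phase, raises the barrier, counted from the reactant at its lowest located minimum, by 5.5 kcal/mol.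

The barriers themselves come next, in the same order of levels, opened by the geometry's own level. On the geometries optimised at B3LYP-D3(BJ)/def2-SVP, the saddle point's and those of the minima on both sides, the barrier in electronic energy above the reactant at its lowest located minimum in the gas phase comes to 62.1 kcal/mol at B3LYP-D3(BJ)/def2-SVP, 64.3 kcal/mol at B3LYP/def2-SVP, 62.4 kcal/mol at B3LYP-D3(BJ)/def2-TZVP, 67.4 kcal/mol at M06-2X/6-311+G(d,p), 67.8 kcal/mol at ωB97X-D/6-311+G(d,p) and 67.6 kcal/mol at ωB97X-D/def2-TZVP.

The right-hand side of the step, dihydrogen and the ring with its two double bonds, remains to be set against the reactant. What separates the two sides in energy?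

The calculation gives a 33.3 kcal/mol reaction energy in electronic energy between the separate, relaxed molecules of the two sides at B3LYP-D3(BJ)/def2-SVP in the gas phase. Beside it stands a 31.9 kcal/mol reaction energy in electronic energy between the separate, relaxed molecules of the two sides at B3LYP/def2-SVP//B3LYP-D3(BJ)/def2-SVP in the gas phase. The next entry is a 30.4 kcal/mol reaction energy in electronic energy between the separate, relaxed molecules of the two sides at B3LYP-D3(BJ)/def2-TZVP//B3LYP-D3(BJ)/def2-SVP in the gas phase. After that comes a 33.1 kcal/mol reaction energy in electronic energy between the separate, relaxed molecules of the two sides at M06-2X/6-311+G(d,p)//B3LYP-D3(BJ)/def2-SVP in the gas phase. The series continues with a 35.0 kcal/mol reaction energy in electronic energy between the separate, relaxed molecules of the two sides at ωB97X-D/6-311+G(d,p)//B3LYP-D3(BJ)/def2-SVP in the gas phase. It closes with a 34.3 kcal/mol reaction energy in electronic energy between the separate, relaxed molecules of the two sides at ωB97X-D/def2-TZVP//B3LYP-D3(BJ)/def2-SVP in the gas phase.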